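As drawn in `COC(=O)[C@:6]12[C@@H](C)[C@H](C)[C@H:1]([CH:3]=[CH:8]1)[O:5][C:2]2=O>>COC(=O)[C:6]1=[CH:8][CH:3]=[CH:1][C@@H](C)[C@@H]1C.O=[C:2]=[O:5]`, C6 bears a methyl ester group, C2 bears a carbonyl oxygen besides O5, and C1 bears a hydrogen; next to C6 and next to C1 stands a ring carbon with one methyl group and one hydrogen. As drawn, from left to right, this step is a retro-Diels-Alder loss of carbon dioxide from the bicyclic adduct of a 2-pyrone and an alkene. The reactant, `COC(=O)[C@:6]12[CH:8]=[CH:3][C@H:1]([O:5][C:2]1=O)[C@@H](C)[C@@H]2C`, has C6 and C1 as its two bridgeheads, and three bridges of two atoms each join them. One bridge is the alkene pair C8 and C3, with C8 bonded to C6 and C3 bonded to C1. The second is the pair of methyl-bearing carbons. The third is the lactone unit, in which C2 is bonded to C6 and O5 is bonded to C1. The product side holds two separate molecules. One is carbon dioxide, `O=[C:2]=[O:5]`, built from C2, O5 and the carbonyl oxygen on C2. The other is the methyl ester `COC(=O)[C:6]1=[CH:8][CH:3]=[CH:1][C@@H](C)[C@@H]1C`, whose carbocycle has six ring atoms and two double bonds. Two bonds break, C6-C2 and C1-O5, and no bond appears between atoms that were unconnected in the reactant. C6-C8 rises to a double bond, and C3-C1 rises to a double bond. C8-C3 drops to a single bond. O5-C2 rises to a double bond. The diene of the product runs from C6 through C8 and C3 to C1, and the ester group stands on its end at C6. Each reaction energy is taken between the separate, relaxed molecules of the two sides; the comparison is of electronic energies in the gas phase; one set of geometries, optimised at B3LYP-D3(BJ)/def2-SVP, serves both levels. From B3LYP-D3(BJ)/def2-SVP to B3LYP-D3(BJ)/def2-TZVP this step's reaction energy goes from -10.0 kcal/mol to -17.4 kcal/mol, a shift of -7.4 kcal/mol. Within the class, over 384 counted steps, the shift has its median at -6.7 kcal/mol; -7.5 kcal/mol to -6.2 kcal/mol holds eight of ten; this step, one of those counted, lies inside that span. On a further step of the class, its reaction energy at B3LYP-D3(BJ)/def2-SVP less 6.7 kcal/mol stands for the one at B3LYP-D3(BJ)/def2-TZVP, give or take 0.8 kcal/mol (how far that span reaches from its median); that margin is on the change of level alone. On this step: -10.0 kcal/mol less 6.7 kcal/mol gives -16.7 kcal/mol, where B3LYP-D3(BJ)/def2-TZVP gives -17.4 kcal/mol; the difference, 0.7 kcal/mol, is inside the margin. On the same geometries the more reliable ωB97M-V/def2-TZVP gives this step a reaction energy of -7.7 kcal/mol.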